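I read the drawing before anything else. Here is the methyl member: `C[C:4]#[N+:6][S-:7].C[C:2](C)=[CH:3]CC#N>>C[C:4]1=[N:6][S:7][C@H:3](CC#N)[C:2]1(C)C`. C4 carries a methyl group and stands at one terminus of a three-atom unit: C4, N6, S7. N6 carries the formal positive charge, and S7 the formal negative one. N6 and S7 bear no other group. The one substituent that varies on this unit hangs on C4.

Now the other molecule, `C[C:2](C)=[CH:3]CC#N`. C2 carries two methyl groups. C3 carries one hydrogen and a cyanomethyl group. C2 and C3 share the double bond. This molecule is the same in all five members, and I fix that in my mind.

Which bonds have to form? C4 has to reach C2, and S7 has to reach C3. I commit to that: C4-C2 forms and S7-C3 forms. In the same step C2-C3 drops to a single bond. C4-N6 is drawn triple in the reactant and double in the product. The product is `C[C:4]1=[N:6][S:7][C@H:3](CC#N)[C:2]1(C)C`, a five-membered ring with one nitrogen and one sulfur in it. In that ring C4 stands directly beside C2, the carbon with the two methyl groups.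

Now what changes from member to member. Only the group on C4. The cyanomethyl member starts from `N#CC[C:4]#[N+:6][S-:7]`, where a methylene stands between C4 and a cyano group. The trifluoromethyl member starts from `FC(F)(F)[C:4]#[N+:6][S-:7]`, and the difluoromethyl member from `FC(F)[C:4]#[N+:6][S-:7]`. The hydrogen member starts from `[CH:4]#[N+:6][S-:7]`, with hydrogen on C4. I sort them by the atom on C4 and by what that atom carries. The hydrogen member stands alone. The other four have a saturated carbon on C4. On that carbon the trifluoromethyl member has three fluorines, and the difluoromethyl member has two fluorines and a hydrogen. The methyl member has three hydrogens there, and the cyanomethyl member has two hydrogens and a cyano group. In every member the varied group sits directly on a reacting atom.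

What would someone guess from these drawings alone? The forecaster reasoned that the alkene would be the comparatively electron-rich partner. It reasoned that the filled orbital of the alkene would work with the empty orbital of the dipole. Anything that pulled electron density out of the dipole should speed the addition, and anything that donated into it should slow it. The forecaster expected that the trifluoromethyl group would give the lowest barrier, and that the difluoromethyl group would come next. Hydrogen would sit in the middle, neither donating nor withdrawing. The forecaster judged that the cyanomethyl group would help only modestly through its saturated carbon, and that its barrier would lie just above that of hydrogen. The forecaster expected that the methyl group would donate into the dipole, and that it would give the highest barrier.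

Now the calculation. Barriers are counted from the separated molecules; unless something else is named they are given in electronic energy, in the gas phase, at ωB97M-V/def2-TZVP//B3LYP-D3(BJ)/def2-SVP. The blind forecast that the barriers would rise in the order the trifluoromethyl member, the difluoromethyl member, the hydrogen member, the cyanomethyl member and the methyl member does not hold: in rising order of the barrier in electronic energy above the separated molecules at ωB97M-V/def2-TZVP//B3LYP-D3(BJ)/def2-SVP in the gas phase: the cyanomethyl member, 7.6 kcal/mol, and the trifluoromethyl member, 7.6 kcal/mol, and the difluoromethyl member, 8.1 kcal/mol, about the same; the hydrogen member, 10.6 kcal/mol; the methyl member, 12.2 kcal/mol. I note a range of 4.6 kcal/mol between the lowest and the highest value of the barrier in electronic energy above the separated molecules at ωB97M-V/def2-TZVP//B3LYP-D3(BJ)/def2-SVP in the gas phase in the series. Beside it I set a range of 5.3 kcal/mol between the lowest and the highest value of the barrier in electronic energy above the separated molecules at B3LYP-D3(BJ)/def2-SVP in the gas phase in the series.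

Now the reaction energies. In rising order of the reaction energy in electronic energy between the separate, relaxed molecules of the two sides at ωB97M-V/def2-TZVP//B3LYP-D3(BJ)/def2-SVP in the gas phase: the trifluoromethyl member, -61.0 kcal/mol; the difluoromethyl member, -59.6 kcal/mol; the cyanomethyl member, -58.5 kcal/mol; the hydrogen member, -52.1 kcal/mol; the methyl member, -49.2 kcal/mol. Does the reaction energy go along with the barrier here? Among the five members, in every pair that differs in both, the lower barrier in electronic energy above the separated molecules at ωB97M-V/def2-TZVP//B3LYP-D3(BJ)/def2-SVP in the gas phase goes with the lower reaction energy between the separate, relaxed molecules of the two sides.

Next comes the transition state itself. I fix my terms for it: by bond order is meant the Wiberg bond order in the IAO basis, by charge the IAO charge, at B3LYP-D3(BJ)/def2-SVP. The transition state is early in all five members. How far have the new bonds come, member by member? I take them in turn: the two forming bonds have made 29% of their change in bond order on average at the transition state of the methyl member; the two forming bonds have made 28% of their change in bond order on average at the transition state of the cyanomethyl member. Then comes this one: the two forming bonds have made 27% of their change in bond order on average at the transition state of the hydrogen member. Two remain: the two forming bonds have made 26% of their change in bond order on average at the transition state of the trifluoromethyl member; the two forming bonds have made 26% of their change in bond order on average at the transition state of the difluoromethyl member.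

How evenly do the bonds change? Here I get a synchronicity of 0.97 at the transition state of the methyl member, a synchronicity of 0.94 at the transition state of the cyanomethyl member and a synchronicity of 0.94 at the transition state of the trifluoromethyl member. The remaining two show a synchronicity of 0.93 at the transition state of the difluoromethyl member and a synchronicity of 0.91 at the transition state of the hydrogen member.

I turn to charge, starting on the atom that carries the varied group. In rising order of the charge on C4 at the transition state: the hydrogen member, -0.05 e; the trifluoromethyl member, 0.01 e; the difluoromethyl member, 0.04 e; the cyanomethyl member, 0.10 e, and the methyl member, 0.11 e, about the same. Does the charge on C4 go along with the barrier? Among the five members, in three of the six pairs that differ in both, the lower barrier in electronic energy above the separated molecules at ωB97M-V/def2-TZVP//B3LYP-D3(BJ)/def2-SVP in the gas phase goes with the more negative charge on C4 at the transition state, in the other three with the more positive: the two do not go one way together; in one further pair the barrier differs though that charge does not.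

Now S7, the atom bonded to N6. As drawn it carries the formal negative charge. At the transition state I find S7 with a charge of 0.08 e at the transition state of the trifluoromethyl member, S7 with a charge of 0.05 e at the transition state of the difluoromethyl member and S7 with a charge of 0.03 e at the transition state of the cyanomethyl member. Next stand S7 with a charge of 0.01 e at the transition state of the hydrogen member and S7 with a charge of 0.01 e at the transition state of the methyl member. Does the charge on S7 go along with the barrier? Among the five members, in every pair that differs in both, the lower barrier in electronic energy above the separated molecules at ωB97M-V/def2-TZVP//B3LYP-D3(BJ)/def2-SVP in the gas phase goes with the more positive charge on S7 at the transition state; in three further pairs the barrier differs though that charge does not.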